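Which groups sit on the reacting atoms? You can read them straight off the drawing: `C[C:5]#[N+:3][CH-:1]/[C:9](C)=[N:4]/c1ccc(C#N)cc1>>C[c:5]1[n:3][cH:1][c:9](C)[n:4]1-c1ccc(C#N)cc1`. The step drawn here, read from left to right, is a ring closure of a C-imidoyl nitrile ylide to an imidazole.

Walk along the chain from the left with me. C5 carries a methyl group and is joined to N3 by a triple bond, and N3 bears the formal positive charge. C1 comes next; it bears one hydrogen and the formal negative charge. Then you reach C9, which carries the second methyl group and is joined to N4 by a double bond. And what sits on N4? A phenyl ring, with a cyano group para to N4. Neither the ring nor the cyano group has a bond that changes in this step.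

So the open chain has five atoms in a row, C5, N3, C1, C9 and N4, with C5 at one end and N4 at the other. What has to happen for a ring to close? C5-N4 forms, the one new bond of the step, and you will find no bond that breaks. Now take the other changes, writing the product with localised bonds. C1-C9, a single bond on the left, rises to a double bond. C9-N4 drops to a single bond. C5-N3 goes from a triple bond to a double bond. Where do the formal charges go? Both are gone, and the product is neutral. It is an imidazole, a ring of five atoms holding two nitrogens. N4 now bears the cyanophenyl group and links C5 to C9, C5 and C9 each bear a methyl group, and C1 bears its hydrogen.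

Both barriers are electronic energies in the gas phase, counted from the reactant at its lowest located minimum, on geometries from B3LYP-D3(BJ)/def2-SVP. 1.2 kcal/mol at B3LYP-D3(BJ)/def2-SVP, 0.9 kcal/mol at ωB97M-V/def2-TZVP: this step's barrier moves by -0.3 kcal/mol between the two. The 42 steps of its class computed alike show -0.5 kcal/mol in the median for that change, eight of ten between -0.9 kcal/mol and +1.0 kcal/mol: this step lies inside that span. Between B3LYP-D3(BJ)/def2-SVP and ωB97M-V/def2-TZVP the class's median move is small, -0.5 kcal/mol: on a next step of this class computed alike it is the allowance that counts: 1.5 kcal/mol around the barrier at B3LYP-D3(BJ)/def2-SVP with the median added, as in eight of ten or more of these steps. For this step the sum is 0.7 kcal/mol and the barrier at ωB97M-V/def2-TZVP 0.9 kcal/mol: 0.2 kcal/mol apart, within the allowance; taken as it is, the barrier at B3LYP-D3(BJ)/def2-SVP misses that at ωB97M-V/def2-TZVP by 0.3 kcal/mol; this step is one of the 42 steps counted.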